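`c1cc(-c2ccoc2)[n:6][c:3]([N:2]=[N+:9]=[N-:1])c1>>c1cc(-c2ccoc2)[n:6]2[n:1][n:9][n:2][c:3]2c1`

`CN(C)C(=O)c1ccc[c:3]([N:2]=[N+:9]=[N-:1])[n:6]1>>CN(C)C(=O)c1ccc[c:3]2[n:2][n:9][n:1][n:6]12`

As drawn, from left to right, either reaction is an azide-tetrazole ring closure.

One change separates the two structures: the 3-furyl member carries a furan ring where the dimethylcarbamoyl member carries a dimethylamide group. Each reactant is a neutral pyridine, a six-membered ring of one nitrogen and five carbons. The ring nitrogen is N6. C3, bonded directly to N6, bears the azide chain, with its atoms in the order N2, N9, N1: N2 is bonded to C3, N9 has the formal plus charge, and N1 is the end atom with the formal minus charge. The changed group stands on the other ring carbon bonded to N6, so it is next to an atom that gains a bond and is on no reacting atom itself. In the 3-furyl member, that group is attached through a furan carbon that is not bonded to the oxygen. In the dimethylcarbamoyl member, the pyridine carbon holds a carbonyl carbon, which also bears a nitrogen with two methyl groups. In both reactions N6-N1 forms, and no bond breaks as drawn. C3-N2 gains double-bond character. Each product has a five-membered ring of four nitrogens and one carbon, fused to the six-membered ring.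

Both media are asked on one set of geometries, optimised in the gas phase; for either member a barrier is the height above the reactant at its lowest located minimum; a gap is called only where it is larger than 1.0 kcal/mol; every barrier below is an electronic energy at B3LYP-D3(BJ)/def2-SVP. The 3-furyl member comes to a barrier of 19.6 kcal/mol in the gas phase, the dimethylcarbamoyl member to one of 21.1 kcal/mol; between the two lies a gap of 1.5 kcal/mol, the 3-furyl member being the lower. The barriers in a conductor-like polarizable continuum model of acetonitrile are 18.7 kcal/mol for the 3-furyl member and 19.6 kcal/mol for the dimethylcarbamoyl member; at 0.9 kcal/mol apart the two are too close to call. From the gas phase to the conductor-like model of acetonitrile the 3-furyl member's barrier moves by -0.9 kcal/mol and the dimethylcarbamoyl member's by -1.5 kcal/mol; with its sign, as the dimethylcarbamoyl member's barrier less the 3-furyl member's, the gap reads +1.5 kcal/mol and then +0.9 kcal/mol: a move of 0.6 kcal/mol. Across 424 counted pairs of 368 reactions in this class, a gap moves by 0.3 kcal/mol in the median where a barrier moves by 1.0 kcal/mol (sizes alone), and by 0.5 kcal/mol or less in eight pairs of ten; of the 82 pairs whose gap is called in the gas phase, the order is kept in the conductor-like model of acetonitrile by 59, turned round by none and too close to call for 23; the count holds this pair too. As for a further pair of this class, what the gap is in the gas phase serves as the estimate in the conductor-like model of acetonitrile, and 0.5 kcal/mol is what eight of ten keep within; a single barrier is another matter: its median move, 1.0 kcal/mol, is at least twice the gap's, 0.3 kcal/mol; how true the continuum model is lies outside these numbers. Worked on this pair: a move of 0.6 kcal/mol, beyond the 0.5 kcal/mol that eight of ten keep; the pair's order, called in the gas phase, comes too close to call in the conductor-like model of acetonitrile.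

How often such an estimate holds was counted on some computed cases of the class; for further cases it may hold less often.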